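Consider the trifluoromethyl member as drawn: `FC(F)(F)[C:5]#[N+:8][S-:3].C[C:2](c1c(F)c(F)c(F)c(F)c1F)=[O:4]>>C[C@@:2]1(c2c(F)c(F)c(F)c(F)c2F)[S:3][N:8]=[C:5](C(F)(F)F)[O:4]1`. The first partner is a chain of three atoms: C5 is triple-bonded to N8, which bears a positive charge, and S3 at the other end bears a negative charge. The group that varies is attached directly to C5, at the end of the chain opposite S3. The second partner, `C[C:2](=[O:4])c1c(F)c(F)c(F)c(F)c1F`, is a ketone, and it is the same molecule in all four members. Its carbonyl carbon C2 carries a methyl group and a pentafluorophenyl ring, and O4 is its oxygen.

Both new bonds join an end of the chain to an end of the carbonyl group: C5 takes up O4, and S3 takes up C2. Thus C5-O4 forms and S3-C2 forms, while O4-C2 drops to a single bond. C5-N8 is drawn triple on the left and double on the right. The product is a five-membered ring, with the methyl group and the pentafluorophenyl ring on one ring carbon and the varied group on another.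

The other chains are `COC[C:5]#[N+:8][S-:3]`, `N#CC[C:5]#[N+:8][S-:3]` and `FC(F)[C:5]#[N+:8][S-:3]`. The four members fall into two groups as drawn. In the trifluoromethyl and difluoromethyl members, the atom bound to C5 is a carbon bearing three and two fluorines respectively. In the methoxymethyl and cyanomethyl members, that atom is a methylene carbon, which carries a methoxy group or a cyano group.

Three questions are open: how high each barrier is, how the reaction energies compare, and which feature of the saddle point goes along with the barrier. Unless the sentence names something else, read every energy as electronic energy at ωB97M-V/def2-TZVP on geometries from B3LYP-D3(BJ)/def2-SVP in the gas phase and every barrier as measured from the separated molecules.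

Taking one member from each group, the barrier in electronic energy above the separated molecules at ωB97M-V/def2-TZVP//B3LYP-D3(BJ)/def2-SVP in the gas phase for the methoxymethyl member, 3.3 kcal/mol, is lower than that for the trifluoromethyl member, 4.9 kcal/mol. For the remaining pair, again one from each group, the barrier in electronic energy above the separated molecules at ωB97M-V/def2-TZVP//B3LYP-D3(BJ)/def2-SVP in the gas phase for the cyanomethyl member, 2.3 kcal/mol, is lower than that for the difluoromethyl member, 4.2 kcal/mol. The four barriers cover a range of 2.6 kcal/mol between the lowest and the highest value of the barrier in electronic energy above the separated molecules at ωB97M-V/def2-TZVP//B3LYP-D3(BJ)/def2-SVP in the gas phase in the series.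

Now the two ends of the path. Across the four products, in rising order of the reaction energy in electronic energy between the separate, relaxed molecules of the two sides at ωB97M-V/def2-TZVP//B3LYP-D3(BJ)/def2-SVP in the gas phase: the trifluoromethyl member, -43.9 kcal/mol, and the cyanomethyl member, -43.3 kcal/mol, and the difluoromethyl member, -43.0 kcal/mol, about the same; the methoxymethyl member, -37.9 kcal/mol.

The saddle point itself comes next, and with it the question of how far the new bonds have come. Bond orders are Wiberg bond orders in the IAO basis, at B3LYP-D3(BJ)/def2-SVP. The transition state is early in all four members. For the first pair named above, the two forming bonds have made 30% of their change in bond order on average at the transition state of the trifluoromethyl member, and the two forming bonds have made 36% of their change in bond order on average at the transition state of the methoxymethyl member. For the second pair, the two forming bonds have made 34% of their change in bond order on average at the transition state of the cyanomethyl member, and the two forming bonds have made 33% of their change in bond order on average at the transition state of the difluoromethyl member.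

How evenly do the two new bonds share the change? The calculation assigns a synchronicity of 0.92 at the transition state of the trifluoromethyl member and a synchronicity of 0.95 at the transition state of the methoxymethyl member. The other two structures have a synchronicity of 0.96 at the transition state of the cyanomethyl member and a synchronicity of 0.98 at the transition state of the difluoromethyl member. C5-O4 and S3-C2 are about equally far along at the transition state of the difluoromethyl member.

Distances can be read from the same optimised structures. The two fluorinated members have C5-O4 measuring 1.87 Å at the transition state of the trifluoromethyl member and C5-O4 measuring 1.88 Å at the transition state of the difluoromethyl member. The two members with a methylene carbon on C5 have C5-O4 measuring 1.90 Å at the transition state of the methoxymethyl member and C5-O4 measuring 1.90 Å at the transition state of the cyanomethyl member.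

The second new bond remains. Across the series, in rising order of the length of S3-C2 at the transition state: the methoxymethyl member, 2.58 Å; the cyanomethyl member, 2.66 Å; the difluoromethyl member, 2.70 Å; the trifluoromethyl member, 2.80 Å.

Does the barrier go along with this distance?

Among the four members, in every pair that differs in both, except the cyanomethyl and methoxymethyl pair, the lower barrier in electronic energy above the separated molecules at ωB97M-V/def2-TZVP//B3LYP-D3(BJ)/def2-SVP in the gas phase goes with the shorter S3-C2 distance at the transition state.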